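`C/[CH:4]=[CH:8]/[CH:7]=[CH2:1].C1COC([CH:2]=[O:6])O1`

Question: when one diene adds to five aldehydes that differ only in the group on C2, how high is each barrier, and which other quantity goes along with it?

The diene `[CH2:1]=[CH:7]/[CH:8]=[CH:4]/C` carries a methyl group on C4, and its other end, C1, is a bare methylene. The aldehyde brings C2 and its oxygen O6, and C2 bears one hydrogen and the group that varies. The 1,3-dioxolan-2-yl member stands for all five: `C/[CH:4]=[CH:8]/[CH:7]=[CH2:1].C1COC([CH:2]=[O:6])O1>>C[C@H:4]1[CH:8]=[CH:7][CH2:1][C@@H:2](C2OCCO2)[O:6]1`. C1-C2 forms and C4-O6 forms in the same step, and the reacting atoms form a ring of six atoms. C7-C8 rises to a double bond. C1-C7 drops to a single bond, C8-C4 drops to a single bond and C2-O6 drops to a single bond. The product of this member is `C[C@H:4]1[CH:8]=[CH:7][CH2:1][C@@H:2](C2OCCO2)[O:6]1`, a six-membered ring that holds O6.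

Everything that differs sits on C2. In `[O:6]=[CH:2]C1OCCO1` the atom bound to C2 is a ring carbon of the 1,3-dioxolan-2-yl group, and two ring oxygens flank it. In `[O:6]=[CH:2]c1ncco1` that atom is a ring carbon of the oxazol-2-yl group, flanked by a ring oxygen and a ring nitrogen. The aldehyde `[O:6]=[CH:2]C(F)F` has the carbon of the difluoromethyl group there, with two fluorines on it. The aldehyde `CC(=O)OC[CH:2]=[O:6]` has the methylene of the acetoxymethyl group, with one ester oxygen on it. The aldehyde `CCC[CH:2]=[O:6]` has the first carbon of the propyl group, which bears carbon and hydrogen alone. Three members thus carry two heteroatoms on the atom next to C2, one carries a single oxygen there and one carries none. Two of the groups are rings, and three are open chains.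

From these structures the forecaster reasoned that the diene is rich in electrons and that the barrier should fall as the carbonyl becomes poorer in electrons. The difluoromethyl group was expected to pull hardest through its two fluorines, which would give that aldehyde the lowest barrier. The forecaster judged that the oxazol-2-yl group would come second, and that conjugation with its ring would lower the empty orbital. The forecaster thought that the 1,3-dioxolan-2-yl group would come third, and that its two oxygens would pull harder than the one oxygen of the acetoxymethyl group. The acetoxymethyl group should then come fourth. The propyl group was expected to donate electrons and so should give the highest barrier.

Here the level is ωB97M-V/def2-TZVP//B3LYP-D3(BJ)/def2-SVP in the gas phase, energies are told in electronic energy and a barrier is measured from the separated molecules, save where something else is named. The blind forecast that the barriers would rise in the order the difluoromethyl member, the oxazol-2-yl member, the 1,3-dioxolan-2-yl member, the acetoxymethyl member and the propyl member does not hold: in rising order of the barrier in electronic energy above the separated molecules at ωB97M-V/def2-TZVP//B3LYP-D3(BJ)/def2-SVP in the gas phase: the difluoromethyl member, 15.9 kcal/mol, and the 1,3-dioxolan-2-yl member, 16.4 kcal/mol, about the same; the oxazol-2-yl member, 19.2 kcal/mol, and the acetoxymethyl member, 20.1 kcal/mol, about the same; the propyl member, 23.8 kcal/mol. Across the five members the calculation gives a range of 7.9 kcal/mol between the lowest and the highest value of the barrier in electronic energy above the separated molecules at ωB97M-V/def2-TZVP//B3LYP-D3(BJ)/def2-SVP in the gas phase in the series. Beside it stands a range of 8.8 kcal/mol between the lowest and the highest value of the barrier in electronic energy above the separated molecules at B3LYP-D3(BJ)/def2-SVP in the gas phase in the series.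

The next quantity is the reaction energy of each addition. In rising order of the reaction energy in electronic energy between the separate, relaxed molecules of the two sides at ωB97M-V/def2-TZVP//B3LYP-D3(BJ)/def2-SVP in the gas phase: the difluoromethyl member, -35.2 kcal/mol; the 1,3-dioxolan-2-yl member, -33.7 kcal/mol; the acetoxymethyl member, -29.7 kcal/mol, and the oxazol-2-yl member, -29.5 kcal/mol, about the same; the propyl member, -28.0 kcal/mol. Does the reaction energy go along with the barrier here?

Among the five members, in every pair that differs in both, the lower barrier in electronic energy above the separated molecules at ωB97M-V/def2-TZVP//B3LYP-D3(BJ)/def2-SVP in the gas phase goes with the lower reaction energy between the separate, relaxed molecules of the two sides.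

The next quantity is a distance at the transition state. In rising order of the length of C1-C2 at the transition state: the 1,3-dioxolan-2-yl member, 1.98 Å, and the difluoromethyl member, 1.99 Å, and the acetoxymethyl member, 2.01 Å, and the propyl member, 2.01 Å, about the same; the oxazol-2-yl member, 2.05 Å.

For the bonds themselves, charges are IAO charges and bond orders are Wiberg bond orders in the IAO basis, at B3LYP-D3(BJ)/def2-SVP. How far have the two forming bonds come at the saddle point? In the two members with ring groups, the two forming bonds have made 39% of their change in bond order on average at the transition state of the 1,3-dioxolan-2-yl member, and the two forming bonds have made 42% of their change in bond order on average at the transition state of the oxazol-2-yl member. Among the open chains, the two forming bonds have made 38% of their change in bond order on average at the transition state of the difluoromethyl member, and the two forming bonds have made 40% of their change in bond order on average at the transition state of the acetoxymethyl member. The two forming bonds have made 42% of their change in bond order on average at the transition state of the propyl member.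

On the place of the saddle point along the path, the transition state of the difluoromethyl member is early, and the transition state of the 1,3-dioxolan-2-yl member is early. Next, the transition state of the acetoxymethyl member is central, the transition state of the propyl member is central and the transition state of the oxazol-2-yl member is central.

Between the two forming bonds, at the transition state of the difluoromethyl member, C1-C2 is further along than C4-O6, and C1-C2 is further along than C4-O6 at the transition state of the 1,3-dioxolan-2-yl member. In a further pair of members, C1-C2 is further along than C4-O6 at the transition state of the acetoxymethyl member, and C1-C2 is further along than C4-O6 at the transition state of the propyl member.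

How evenly do the two bonds change? The calculation reports a synchronicity of 0.73 at the transition state of the 1,3-dioxolan-2-yl member and a synchronicity of 0.75 at the transition state of the difluoromethyl member. The remaining members have a synchronicity of 0.78 at the transition state of the acetoxymethyl member, a synchronicity of 0.82 at the transition state of the propyl member and a synchronicity of 0.89 at the transition state of the oxazol-2-yl member.

A final quantity is the charge on O6. The saddle points show a charge of -0.50 e on O6 at the transition state of the 1,3-dioxolan-2-yl member and a charge of -0.48 e on O6 at the transition state of the acetoxymethyl member. Alongside these stand a charge of -0.48 e on O6 at the transition state of the propyl member, a charge of -0.47 e on O6 at the transition state of the difluoromethyl member and a charge of -0.45 e on O6 at the transition state of the oxazol-2-yl member.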